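`C[C:6]#[N+:7][O-:5].CC(C)N(C)[C:8]#[N:1]`

I start with the ring. Five atoms close it: C6, N7, O5, C8 and N1. Here is the step as drawn: `C[C:6]#[N+:7][O-:5].CC(C)N(C)[C:8]#[N:1]>>CC(C)N(C)[c:8]1[o:5][n:7][c:6](C)[n:1]1`. The step drawn here, read from left to right, is a 1,3-dipolar cycloaddition of a nitrile oxide to a nitrile. Partner A is `C[C:6]#[N+:7][O-:5]`, which bears O5, C6 and N7, and partner B is `CC(C)N(C)[C:8]#[N:1]`, which bears N1 and C8.

I read the structures. In partner A, C6 carries a methyl group and a triple bond to N7. N7 bears the formal plus charge and O5 the formal minus charge. In partner B, C8 has a triple bond to N1. C8 is also joined to an amine nitrogen with a methyl group and an isopropyl group. Two bonds must form: C6-N1 and O5-C8.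

Three questions now. How long are the new bonds at the saddle point? How far has each come? What has happened to the old bonds?

The charges are IAO charges and the bond orders are of Wiberg's kind, in the IAO basis, at B3LYP-D3(BJ)/def2-SVP. I go to the saddle point. It shows lengths of 2.03 Å for C6-N1 and 2.37 Å for O5-C8 at the transition state. The finished ring has C6-N1 at 1.37 Å at the product end of the path and O5-C8 at 1.34 Å. Now the bond orders: the bond order of O5-C8 at the transition state, 0.18, is smaller than that of C6-N1, 0.30. C6-N1 stands at 25% of its change in bond order at the transition state, and O5-C8 stands at 16% of its change in bond order. The old bonds carry an N7-O5 bond order of 1.33, a C6-N7 bond order of 2.15 and an N1-C8 bond order of 2.44. Along the path O5-C8 lags behind C6-N1. The path has a single stage. The transition state is early.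

I move on to energy. Barriers are counted from the complex of the two partners; unless something else is named they are given in electronic energy, in the gas phase, at B3LYP-D3(BJ)/def2-TZVP//B3LYP-D3(BJ)/def2-SVP. How high is the climb? The calculation gives an 18.5 kcal/mol barrier in electronic energy above the complex of the two partners at B3LYP-D3(BJ)/def2-TZVP//B3LYP-D3(BJ)/def2-SVP in the gas phase. What does bending each partner into shape cost? The electronic distortion energy of partner A at B3LYP-D3(BJ)/def2-SVP in the gas phase, 19.6 kcal/mol, is larger than that of partner B, 4.5 kcal/mol. Which pair of frontier orbitals lies closer? The gap from the HOMO of partner B to the LUMO of partner A at B3LYP-D3(BJ)/def2-SVP, 7.3 eV, is smaller than the gap from the HOMO of partner A to the LUMO of partner B at B3LYP-D3(BJ)/def2-SVP, 7.8 eV. Where does the step end? I land at a reaction energy of -49.1 kcal/mol in electronic energy between the minima at the two ends of the path at B3LYP-D3(BJ)/def2-TZVP//B3LYP-D3(BJ)/def2-SVP in the gas phase.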